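Which bonds have to be made and broken in `C[c:8]1[n:6][cH:9][cH:3][n:4][n:7]1.C[C:1](C)=[CH2:10]>>C[C@:8]12[N:6]=[CH:9][C@H:3]([N:4]=[N:7]1)[CH2:10][C:1]2(C)C`, and how high is the barrier to that change?

As drawn, from left to right, this step is a Diels-Alder reaction of an azine with an alkene.

Two bonds have to be made: C8-C1 forms between a ring carbon of the azine and the substituted end of the alkene, and C3-C10 forms between a second ring carbon and the methylene end. No bond breaks outright; every other change is a change of bond order. The azine is a six-membered ring that reads C8, N6, C9, C3, N4, N7 in sequence, with three nitrogens and three carbons. N4 and N7 are neighbours, while N6 stands alone between C8 and C9. C8 carries the methyl group and no hydrogen, and C9 and C3 carry one hydrogen each. C8 and C3 are three bonds apart along either path round the ring. The alkene has two methyl groups on C1 and two hydrogens on C10, so its two ends differ, and the end with the methyl groups meets the ring carbon with the methyl group.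

Within the azine, C8-N7, N4-C3, C8-N6 and C9-C3 drop to single bonds. N7-N4 rises to a double bond, and N6-C9 also rises to a double bond. In the alkene, C1-C10 drops to a single bond.

The product is bicyclic. C8 and C3 are its bridgeheads, linked by three bridges of two atoms each: N6 with C9, N7 with N4, and C1 with C10. Each pair of bridges closes a six-membered ring.

Both barriers are electronic energies in the gas phase, counted from the separated molecules, on geometries from B3LYP-D3(BJ)/def2-SVP.

22.5 kcal/mol at M06-2X/def2-TZVP, 23.1 kcal/mol at ωB97M-V/def2-TZVP: this step's barrier moves by +0.6 kcal/mol between the two.

Among the 221 steps of its class computed alike the median move is +0.3 kcal/mol; between -0.1 kcal/mol and +0.6 kcal/mol lie eight of ten: this step lies at the upper edge of that span.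

The class's median move, +0.3 kcal/mol, is small: what counts on a next step of this class computed alike is the allowance: the barrier at M06-2X/def2-TZVP with the median added came within 0.4 kcal/mol of the barrier at ωB97M-V/def2-TZVP in eight of ten or more of these steps.

For this step too the sum came within the allowance: 22.8 kcal/mol, 0.3 kcal/mol from its barrier at ωB97M-V/def2-TZVP.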